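`CC(C)[C:6]1=[CH:7][C@H:3](C)[O:9][C:2](=O)[CH2:5]1`

Bonds to deal with, by label: C5-C2 breaks and C3-O9 breaks, C5-C6 rises to a double bond, C7-C3 rises to a double bond, O9-C2 rises to a double bond, and C6-C7 drops to a single bond. No bond forms between atoms that start out unbonded. The whole reaction, as drawn: `CC(C)[C:6]1=[CH:7][C@H:3](C)[O:9][C:2](=O)[CH2:5]1>>CC(C)[C:6](/[CH:7]=[CH:3]/C)=[CH2:5].O=[C:2]=[O:9]`.

Now the reactant, `CC(C)C1=C[C@H](C)OC(=O)C1`. It is a six-membered ring with one oxygen atom in the ring and an ester group built into it. With labels it reads `CC(C)[C:6]1=[CH:7][C@H:3](C)[O:9][C:2](=O)[CH2:5]1`. Walking round the ring from the ring oxygen: O9 is bonded to C2, the carbonyl carbon of the ester group. C2 is bonded to C5, a ring methylene with two hydrogens. C5 is bonded to C6, which carries the isopropyl group. C6 is double-bonded to C7, which carries one hydrogen. C7 is bonded to C3, which carries the methyl group and one hydrogen, and C3 links back to O9. C3 is the one stereocentre of the molecule.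

Two ring bonds go, so the ring comes apart into two fragments: a chain of four carbons, C5, C6, C7 and C3, and the unit of C2 with its two oxygens. The chain is the diene `C=C(/C=C/C)C(C)C`, labelled `CC(C)[C:6](/[CH:7]=[CH:3]/C)=[CH2:5]`. The other fragment is carbon dioxide, `O=C=O`, labelled `O=[C:2]=[O:9]`, and O9 is one of its two oxygens.

Where everything ends up: C5 is the methylene end of the diene, still with its two hydrogens. The isopropyl group stays on C6, an inner carbon of the diene. C7 is the other inner carbon and keeps its hydrogen. The methyl group stays on C3, at the far end of the diene, and C3 keeps its hydrogen as well. The alkene unit at C7 and C3 is drawn trans, with C6 and the methyl group on opposite sides of it.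

This reaction's class has a card, which rests on 53 reactions of our own computing; each is, as drawn, a retro-hetero-Diels-Alder loss of carbon dioxide from a 3,6-dihydro-2-pyranone to a diene, and has a path that joins its two ends; all of them are computed here along the path that forms the new stereogenic double bond in the (E) form, and start from a 3,6-dihydro-2-pyranone with groups at position 6 and on the double bond. At ωB97M-V/def2-TZVP//B3LYP-D3(BJ)/def2-SVP in the gas phase, all energies are electronic; a barrier counts from the minimum at the reactant end of the path. From 36.3 kcal/mol to 50.2 kcal/mol run the middle eight tenths of the card's barriers; the median of all is 40.6 kcal/mol. As an estimate for a member left out, the median of the others has a mean absolute error of 4.9 kcal/mol; for 21% of the members it lies within two kcal/mol. Made without this reaction, the estimate is 40.7 kcal/mol. The barrier from the calculation itself is 39.0 kcal/mol. Against the card's middle eight tenths this barrier lies inside the span. The estimate missed by 1.7 kcal/mol, too high; that is smaller than the card's mean error of 4.9 kcal/mol. At the saddle point, for C5-C2 the card's middle eight tenths run from 1.69 Å to 1.81 Å, the card's estimate is 1.74 Å, the calculated length 1.72 Å; for C3-O9 the card's middle eight tenths run from 2.20 Å to 2.26 Å, the card's estimate is 2.23 Å, the calculated length 2.27 Å. As judged by how far its bonds have changed, the saddle point is central.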